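`C[C@:7]12C[C@H](C3CC3)[C@H:1]([CH:4]=[N:3]1)[N:6]=[N:5]2>>C[C:7]1=[N:3][CH:4]=[CH:1][C@@H](C2CC2)C1.[N:6]#[N:5]`

`C[C@:7]12C[C@H](C(F)(F)F)[C@H:1]([CH:4]=[N:3]1)[N:6]=[N:5]2>>C[C:7]1=[N:3][CH:4]=[CH:1][C@@H](C(F)(F)F)C1.[N:6]#[N:5]`

Taken from left to right as drawn, each of the two reactions is a retro-Diels-Alder loss of dinitrogen from the bridged adduct of an azine and an alkene or allene.

The single change between the two structures is the group on one ring carbon: a cyclopropyl ring in the cyclopropyl member, a trifluoromethyl group in the trifluoromethyl member. On the left-hand side of each reaction stands one bridged bicyclic molecule, with C7, which bears a methyl group, and C1 as its bridgeheads. Three bridges of two atoms each join C7 to C1: N5 and N6, N3 and C4, and a methylene carbon with the ring carbon that bears the changed group. The right-hand side of each reaction holds two molecules: dinitrogen and a six-membered ring with one nitrogen atom. Dinitrogen consists of N5 and N6; the ring holds C7, N3, C4 and C1 and the two carbons of the third bridge. In both members two bonds are gone: C7-N5 breaks, and N6-C1 breaks. C7-N3 rises to a double bond, C1-C4 rises to a double bond, and N5-N6 rises to a triple bond, while C4-N3 drops to a single bond. On each side the changed group stands on the ring carbon bonded to C1, an atom next to one whose bonds change; the methylene carbon lies between that ring carbon and C7.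

The four numbers rest on the structures optimised at B3LYP-D3(BJ)/def2-SVP; lower means further towards the negative; at 1.0 kcal/mol or less apart, two reaction energies are too close to call; the reaction energies compared are electronic ones, for the gas phase; for both members the reaction energy is taken between the separate, relaxed molecules of the two sides, right-hand side less left-hand side.

For the reaction energy at B3LYP-D3(BJ)/def2-SVP the calculation returns -31.5 kcal/mol for the cyclopropyl member and -32.7 kcal/mol for the trifluoromethyl member: a difference of 1.2 kcal/mol, and the trifluoromethyl member lies lower.

The cyclopropyl member's reaction energy at ωB97M-V/def2-TZVP amounts to -34.1 kcal/mol, the trifluoromethyl member's to -35.6 kcal/mol: the trifluoromethyl member is lower in reaction energy by 1.5 kcal/mol.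

On paper, the trifluoromethyl member's reaction forwards and the cyclopropyl member's backwards add up to an exchange, whose energy is the trifluoromethyl member's reaction energy less the cyclopropyl member's.

From B3LYP-D3(BJ)/def2-SVP to ωB97M-V/def2-TZVP, -2.6 kcal/mol is the shift of the cyclopropyl member's reaction energy and -2.9 kcal/mol that of the trifluoromethyl member's; that takes the difference from -1.2 kcal/mol to -1.5 kcal/mol: a change of 0.3 kcal/mol.

The count for this class covers 416 pairs built from 385 reactions: a pair's difference changes by a median of 0.2 kcal/mol, against 3.1 kcal/mol for a reaction energy alone, both as sizes; in eight pairs out of ten the change is 0.5 kcal/mol or less; a lower member can be named at B3LYP-D3(BJ)/def2-SVP in 191 pairs: at ωB97M-V/def2-TZVP the same member is lower in 168, the other in none, and the call is too close in 23; this pair is one of the pairs counted for the class.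

For one more pair from the class, take the difference at ωB97M-V/def2-TZVP to be its value at B3LYP-D3(BJ)/def2-SVP: within 0.5 kcal/mol of that value eight times out of ten; the ranking is kept in 168 of 191 ranked pairs; single reaction energies are shifted at least twice as much, 3.1 kcal/mol against 0.2 kcal/mol in the median; agreement between the two settings is counted; the accuracy of either level is a separate matter.

Carried over unchanged, this pair's difference would be off by 0.3 kcal/mol, within the 0.5 kcal/mol allowed; the trifluoromethyl member stays the lower member, at B3LYP-D3(BJ)/def2-SVP and at ωB97M-V/def2-TZVP.

How often such an estimate holds was counted on some computed cases of the class; for further cases it may hold less often.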